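A: Start with the groups on the reacting atoms. Here is the step as drawn: `CC(=O)OC[C:5]#[N+:6][C-:1](C)[CH:2]=[CH2:3]>>CC(=O)OC[C:5]1=[N:6][C:1](C)=[CH:2][CH2:3]1` C5 carries a methylene group that bears an acetoxy group. N6 links C5 to C1 and has the formal positive charge. C1 has the formal negative charge and holds a methyl group and the vinyl unit, C2 and C3, whose terminal carbon C3 has two hydrogens.

B: And on the product side?

A: As drawn, from left to right, this step is a 1,5-electrocyclisation of a C-vinyl nitrile ylide.

B: Which bonds have to change?

A: C5-C3 forms. The product is drawn with a five-membered ring. C1-C2 rises to a double bond, C2-C3 drops to a single bond, and C5-N6 drops from a triple to a double bond.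

B: Then the open questions concern the new bond. How far apart are C5 and C3 at the transition state, and how far has the vinyl unit changed?

A: In what follows, charges are IAO charges and bond orders are Wiberg bond orders in the IAO basis, at B3LYP-D3(BJ)/def2-SVP. The optimised structure has a C5-C3 distance of 2.45 Å at the transition state, set beside a C5-C3 distance of 1.51 Å at the product end of the path. Its bond orders give C5-C3 with a bond order of 0.30 at the transition state, C1-C2 with a bond order of 1.30 and C2-C3 with a bond order of 1.60.

B: Where does that place the saddle point between the two ends?

A: C5-C3 stands at 24% of its change in bond order, and the transition state is early.

B: C1-N6 is drawn single on both sides. What does the calculation have for it?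

A: That bond appears as C1-N6 with a bond order of 1.39 at the transition state.

B: What happens to the charges on the two carbons that meet?

A: The starting structure carries C5 with a charge of -0.07 e at the reactant end of the path and C3 with a charge of -0.28 e. Beside these stand C5 with a charge of 0.00 e at the transition state and C3 with a charge of -0.30 e.

B: Does the path pause anywhere between reactant and product?

A: The path runs in one stage.

B: How high is the climb, and where does the step end?

A: For the energies, unless the sentence names something else, read every energy as electronic energy at ωB97M-V/def2-TZVP on geometries from B3LYP-D3(BJ)/def2-SVP in the gas phase and every barrier as measured from the reactant at its lowest located minimum. The climb comes out as a barrier that comes to 11.2 kcal/mol in electronic energy above the reactant at its lowest located minimum at ωB97M-V/def2-TZVP//B3LYP-D3(BJ)/def2-SVP in the gas phase. The step ends with a reaction energy that comes to -47.8 kcal/mol in electronic energy between the reactant and the product, each at its lowest located minimum at ωB97M-V/def2-TZVP//B3LYP-D3(BJ)/def2-SVP in the gas phase.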